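What happens along the path of the step `OC([CH:2]=[O:4])[C:3]1([OH:1])O[CH2:8]1>>OC1[CH:2]([OH:4])[CH2:8]O[C:3]1=[O:1]`, and how high is its barrier?

C3 carries the hydroxyl oxygen O1 with its hydrogen H1. C3 belongs as well to a three-membered ring with C8 and an unlabelled oxygen. C2 is an aldehyde carbon doubly bonded to O4, and one carbon bearing a hydroxyl group stands between C2 and C3. The drawn product has a five-membered ring of C2, C8, the former ring oxygen, C3 and the hydroxyl-bearing carbon. O1 is the carbonyl oxygen on C3 there, and O4 is a hydroxyl oxygen on C2. Two bonds form: C2-C8 and O4-H1. Two bonds break: C8-C3 and O1-H1. C3-O1 rises to a double bond, and C2-O4 drops to a single bond. At the transition state the reacting atoms C2, C8, C3, O1, H1 and O4 form a ring of six atoms.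

The forecaster pictured C8 migrating from C3 to C2 as H1 moved to O4. The forecaster expected O1 to push electron density toward C3 as C8-C3 loosened. The forecaster reasoned that the proton motion would be coupled into the same transition state, so the path should run in one stage. The forecaster reasoned that C2 was a good electrophile and that the ring held C8 close, so the C2-C8 bond should develop before C8-C3 would break. The forecaster judged the step to be strongly exothermic, so the transition state should sit midway. The forecaster expected the neutral shift with its coupled proton transfer to demand a barrier, and it guessed a value.

For all that comes now, energies are given in electronic energy at B3LYP-D3(BJ)/def2-SVP in the gas phase, unless something else is named, and a barrier is counted from the minimum at the reactant end of the path. Throughout, the bond orders are of Wiberg's kind, in the IAO basis.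

How many stages does the path have? The blind forecast that the path would run in one stage holds: the path has a single stage.

Where does the transition state lie? The transition state lies at 31% of the stretch of the path in which the bonds change. The atoms to look at there are C8 and H1: at 31% of the stretch of the path in which the bonds change the electronic energy at B3LYP-D3(BJ)/def2-SVP in the gas phase is 41.6 kcal/mol above the minimum at the reactant end of the path, with C2-C8 at 2.41 Å (bond order 0.27), O4-H1 at 1.11 Å (0.55), C8-C3 at 1.72 Å (0.53), O1-H1 at 1.39 Å (0.30). The blind forecast that the transition state would be central holds: the four forming and breaking bonds have made 49% of their change in bond order at the transition state, on average: by that measure (under 40% early, over 60% late) it is central; where it lies on the way, in per cent of the stretch, is another measure.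

Do the bonds change together or one after the other? Along the path O4-H1 changes before C2-C8. For the two bonds at C8, the blind forecast that C2-C8 would change before C8-C3 along the path has the numbers leaning against it: the bond orders at the transition state put C8-C3 ahead, though the lead is not wide enough on every measure for a firm call.

How high is the barrier? The calculation gives a barrier of 45.4 kcal/mol in electronic energy above the minimum at the reactant end of the path at ωB97M-V/def2-TZVP//B3LYP-D3(BJ)/def2-SVP in the gas phase. Beside it stands a barrier of 41.6 kcal/mol in electronic energy above the minimum at the reactant end of the path at B3LYP-D3(BJ)/def2-SVP in the gas phase. The blind forecast of 34.0 kcal/mol for the barrier in electronic energy above the minimum at the reactant end of the path at B3LYP-D3(BJ)/def2-SVP in the gas phase came out 7.6 kcal/mol too low.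

Next, the atoms to watch are again C8 and H1: at 99% of the stretch of the path in which the bonds change the electronic energy at B3LYP-D3(BJ)/def2-SVP in the gas phase is 6.0 kcal/mol below the minimum at the reactant end of the path, with C2-C8 at 1.67 Å (bond order 0.91), O4-H1 at 0.97 Å (0.83), C8-C3 at 2.09 Å (0.04), O1-H1 at 1.99 Å (0.04). The point at 99% of that stretch is not the path's end: its energy stands 31.2 kcal/mol above the minimum at the product end of the path. The step has a reaction energy in electronic energy between the minima at the two ends of the path at B3LYP-D3(BJ)/def2-SVP in the gas phase that comes to -37.2 kcal/mol.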